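`CCC[C@@:10]12C(OC)=[CH:2][C@@H:8]([N:4]=[N:6]1)[N:3]=[N:9]2`

The propyl group sits on C10, the methoxy group on the ring carbon next to C10, and a lone hydrogen on C8: `CCC[C@@:10]12C(OC)=[CH:2][C@@H:8]([N:4]=[N:6]1)[N:3]=[N:9]2>>CCC[c:10]1c(OC)[cH:2][cH:8][n:4][n:6]1.[N:3]#[N:9]`. C10 and C8 are the two bridgeheads of the cage. Three two-atom bridges join them: N9 and N3, N6 and N4, and the methoxy carbon with C2. Reading across the arrow, C10-N9 and N3-C8 break, and N3 and N9 leave as dinitrogen. The six-membered ring of C10, the methoxy carbon, C2, C8, N4 and N6 remains.

As drawn, from left to right, this step is a retro-Diels-Alder loss of dinitrogen from the bicyclic adduct of an azine and an alkyne.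

What should a climb like this cost? The forecaster reasoned that the N3-N9 bond would shorten as the two carbon-nitrogen bonds lengthened. It reasoned that the departing bridge would be partly prepared for leaving. It expected an early transition state and a low barrier. And the way down from there? The forecaster reasoned that the triple bond of dinitrogen would be a strong bond to gain. It expected the remaining ring to become aromatic. These two gains should make the step release a great deal of energy.

Time to put energies on this. Unless the sentence names something else, read every energy as electronic energy at ωB97M-V/def2-TZVP on geometries from B3LYP-D3(BJ)/def2-SVP in the gas phase and every barrier as measured from the reactant at its lowest located minimum. The calculation places the saddle point at a 2.0 kcal/mol barrier in electronic energy above the reactant at its lowest located minimum at ωB97M-V/def2-TZVP//B3LYP-D3(BJ)/def2-SVP in the gas phase. The blind forecast of 15.0 kcal/mol for the barrier in electronic energy above the reactant at its lowest located minimum at ωB97M-V/def2-TZVP//B3LYP-D3(BJ)/def2-SVP in the gas phase proved 13.0 kcal/mol too high.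

Where does the count start? A second starting point is the minimum that the path itself leaves from. Counting from there yields a 2.0 kcal/mol barrier in electronic energy above the minimum at the reactant end of the path at ωB97M-V/def2-TZVP//B3LYP-D3(BJ)/def2-SVP in the gas phase.

Now the level of theory, with the structures kept fixed. One set of structures, the saddle point and the minima on both sides as optimised at B3LYP-D3(BJ)/def2-SVP, gives a barrier in electronic energy above the reactant at its lowest located minimum in the gas phase of 1.0 kcal/mol at B3LYP-D3(BJ)/def2-SVP, 2.3 kcal/mol at PBE0-D3(BJ)/def2-SVP, 2.1 kcal/mol at ωB97X-D/6-311+G(d,p), 2.1 kcal/mol at ωB97X-D/def2-TZVP and 2.0 kcal/mol at ωB97M-V/def2-TZVP. Now each level against the one that made the geometries. To begin with, in electronic energy in the gas phase, the change from B3LYP-D3(BJ)/def2-SVP to PBE0-D3(BJ)/def2-SVP//B3LYP-D3(BJ)/def2-SVP raises the barrier, counted from the reactant at its lowest located minimum, by 1.3 kcal/mol. Next, in electronic energy in the gas phase, the change from B3LYP-D3(BJ)/def2-SVP to ωB97X-D/6-311+G(d,p)//B3LYP-D3(BJ)/def2-SVP raises the barrier, counted from the reactant at its lowest located minimum, by 1.1 kcal/mol. Then, in electronic energy in the gas phase, the change from B3LYP-D3(BJ)/def2-SVP to ωB97X-D/def2-TZVP//B3LYP-D3(BJ)/def2-SVP raises the barrier, counted from the reactant at its lowest located minimum, by 1.1 kcal/mol.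

Continuum media come last, four of them. The barrier, counted from the reactant at its lowest located minimum, moves by 0.1 kcal/mol on the way from the gas phase into a conductor-like polarizable continuum model of acetonitrile, at B3LYP-D3(BJ)/def2-SVP, in electronic energy: the two values count as about the same. The barrier, counted from the reactant at its lowest located minimum, moves by 0.2 kcal/mol on the way from the gas phase into the SMD (solvation model based on density) continuum model of acetonitrile, at B3LYP-D3(BJ)/def2-SVP, in electronic energy: the two values count as about the same. For the other solvent, the barrier, counted from the reactant at its lowest located minimum, moves by 0.1 kcal/mol on the way from the gas phase into a conductor-like polarizable continuum model of toluene, at B3LYP-D3(BJ)/def2-SVP, in electronic energy: the two values count as about the same. With its second model, the barrier, counted from the reactant at its lowest located minimum, moves by 0.1 kcal/mol on the way from the gas phase into the SMD (solvation model based on density) continuum model of toluene, at B3LYP-D3(BJ)/def2-SVP, in electronic energy: the two values count as about the same.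

Where does the step lead? The path ends at a reaction energy of -65.1 kcal/mol in electronic energy between the minima at the two ends of the path at ωB97M-V/def2-TZVP//B3LYP-D3(BJ)/def2-SVP in the gas phase. The geometry's own level has a reaction energy of -64.5 kcal/mol in electronic energy between the minima at the two ends of the path at B3LYP-D3(BJ)/def2-SVP in the gas phase. The parted products give a reaction energy of -63.3 kcal/mol in electronic energy between the separate, relaxed molecules of the two sides at ωB97M-V/def2-TZVP//B3LYP-D3(BJ)/def2-SVP in the gas phase. The blind forecast of -65.0 kcal/mol for the reaction energy in electronic energy between the separate, relaxed molecules of the two sides at ωB97M-V/def2-TZVP//B3LYP-D3(BJ)/def2-SVP in the gas phase proved 1.7 kcal/mol too low, which counts as a hit.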